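Which bonds have to be made and which have to be broken in the step `C[CH:3]=[N+:9]=[N-:1].C/[N:4]=[CH:5]/CCC#N>>C[C@@H:3]1[N:9]=[N:1][N:4](C)[C@@H:5]1CCC#N`, and what sits at the reacting atoms?

The step drawn here, read from left to right, is a 1,3-dipolar cycloaddition of a diazo compound to an imine.

Two bonds have to be made: C3-C5 joins the two molecules at their carbon atoms, and N1-N4 joins them at their nitrogen atoms. No bond has to be broken outright. C3-N9 drops to a single bond, and C5-N4 drops to a single bond. N9-N1 is drawn as a double bond on both sides of the arrow.

The diazo compound `C[CH:3]=[N+:9]=[N-:1]` is a chain of C3, N9 and N1. C3 carries a methyl group and one hydrogen. N9, in the middle, bears a formal positive charge, and the terminal N1 bears a formal negative charge and has no other substituent. The imine `C/[N:4]=[CH:5]/CCC#N` carries a methyl group on N4. Its C5 carries one hydrogen and a chain of two methylene groups ending in a cyano group. That cyano group and both methyl groups take part in no bond change. At the saddle point the reacting atoms form a ring of five atoms.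

The product `C[C@@H:3]1[N:9]=[N:1][N:4](C)[C@@H:5]1CCC#N` contains a new five-membered ring, which runs C3, N9, N1, N4, C5 and closes back on C3. It bears no formal charges. C3 and C5 are now drawn as stereocentres, and N4 now has three single bonds, to its methyl group, C5 and N1.

Barriers from the separated molecules, in electronic energy, in the gas phase, on geometries optimised at B3LYP-D3(BJ)/def2-SVP.

19.1 kcal/mol at M06-2X/def2-TZVP, 17.4 kcal/mol at ωB97M-V/def2-TZVP: this step's barrier moves by -1.7 kcal/mol between the two.

Among the 61 steps of its class computed alike the median move is -1.8 kcal/mol; between -2.4 kcal/mol and -0.9 kcal/mol lie eight of ten: this step lies inside that span.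

In eight of ten or more of these steps the class's median, added to the barrier at M06-2X/def2-TZVP, gave the barrier at ωB97M-V/def2-TZVP to within 0.9 kcal/mol: on a next step of the class computed alike allow for that much.

For this step too the sum came within the allowance: 17.3 kcal/mol, 0.1 kcal/mol from its barrier at ωB97M-V/def2-TZVP; without the median added the miss is 1.7 kcal/mol; this step is one of the 61 steps counted.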